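Look at what sits on the reacting atoms before you think about anything else. In the diene `c1ccc(S/[CH:3]=[CH:8]/[CH:9]=[CH2:6])cc1` the chain runs C3, C8, C9, C6. The phenylthio group is bonded to C3, at one end of that chain, and the other end, C6, is a methylene end. In the aldehyde `FC[CH:4]=[O:2]` the fluoromethyl group is bonded to C4, the carbon of the carbon-oxygen double bond, and O2 is the other atom of that double bond.

How can these two molecules join? The diene offers two ends and the aldehyde offers two ends, and a six-membered ring with one oxygen in it closes in two ways. The meta way is drawn here for its exo path: `c1ccc(S/[CH:3]=[CH:8]/[CH:9]=[CH2:6])cc1.FC[CH:4]=[O:2]>>FC[C@@H:4]1[CH2:6][CH:9]=[CH:8][C@@H:3](Sc2ccccc2)[O:2]1`. There C6-C4 forms and C3-O2 forms. The ortho way pairs the ends the other way round, again drawn for its exo path: `c1ccc(S/[CH:3]=[CH:8]/[CH:9]=[CH2:6])cc1.FC[CH:4]=[O:2]>>FC[C@H:4]1[C@H:3](Sc2ccccc2)[CH:8]=[CH:9][CH2:6][O:2]1`. There C3-C4 forms and C6-O2 forms. On every path C4-O2 drops to a single bond, C3-C8 drops to a single bond, C6-C9 drops to a single bond, and C8-C9 rises to a double bond. Each way comes under two names, exo and endo, and the two members of a pair make the same bonds. That gives you four paths from the same starting molecules.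

What would you expect from the drawings alone? The forecaster reasoned that the sulfur lone pair would push electron density towards C6. The forecaster reasoned that C4 would be the electrophilic end of the aldehyde, with the fluorine adding its inductive pull, and that O2 would be the nucleophilic end. It expected that C6 with C4 and O2 with C3 would be the matched pairing, which would give the meta paths. The forecaster thought that the ortho paths would be electronically mismatched, and that they would bring the phenylthio and fluoromethyl groups onto adjacent carbons. Both ortho paths should therefore lie above both meta paths. The forecaster argued that the fluoromethyl group would offer no pi system to the diene, and that each exo path should therefore lie below its endo partner.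

Unless something else is named, an energy here is an electronic energy at ωB97M-V/def2-TZVP on geometries from B3LYP-D3(BJ)/def2-SVP in the gas phase and a barrier is counted from the separated molecules. Concerning the four barriers, the blind forecast that the barriers would rise in the order the exo meta path, the endo meta path, the exo ortho path and the endo ortho path does not hold: in rising order of the barrier in electronic energy above the separated molecules at ωB97M-V/def2-TZVP//B3LYP-D3(BJ)/def2-SVP in the gas phase: the endo meta path, 17.6 kcal/mol; the exo meta path, 19.0 kcal/mol; the exo ortho path, 24.9 kcal/mol, and the endo ortho path, 25.9 kcal/mol, about the same.

What do the transition states look like? On every path the reacting atoms form a ring of six atoms. The bond orders are of Wiberg's kind, in the IAO basis, at B3LYP-D3(BJ)/def2-SVP. The optimised exo meta saddle point shows C6-C4 at 1.94 Å and C3-O2 at 2.27 Å at the transition state of the exo meta path, and the two forming bonds have made 37% of their change in bond order on average. Its endo partner has C6-C4 at 1.92 Å and C3-O2 at 2.27 Å at the transition state of the endo meta path, and the two forming bonds have made 37% of their change in bond order on average. Over on the ortho side, the exo path has C3-C4 at 2.14 Å and C6-O2 at 1.96 Å at the transition state of the exo ortho path, and the two forming bonds have made 42% of their change in bond order on average. The endo ortho path comes with C3-C4 at 2.09 Å and C6-O2 at 1.94 Å at the transition state of the endo ortho path, and the two forming bonds have made 44% of their change in bond order on average.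

Now put the two meta paths side by side. The endo meta path is favoured over the exo meta path, of the paths computed. In the calculation, the barrier in electronic energy above the separated molecules at ωB97M-V/def2-TZVP//B3LYP-D3(BJ)/def2-SVP in the gas phase of the endo meta path lies 1.4 kcal/mol below that of the exo meta path. Set beside that same endo meta path, the barrier in electronic energy above the separated molecules at ωB97M-V/def2-TZVP//B3LYP-D3(BJ)/def2-SVP in the gas phase of the exo ortho path lies 7.3 kcal/mol above that of the endo meta path. For the remaining path, the barrier in electronic energy above the separated molecules at ωB97M-V/def2-TZVP//B3LYP-D3(BJ)/def2-SVP in the gas phase of the endo ortho path lies 8.3 kcal/mol above that of the endo meta path.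

What sets these saddle points apart? Ask how evenly the two forming bonds move on each path. In rising order of the synchronicity at the transition state: the exo meta path, 0.58, and the endo meta path, 0.60, about the same; the endo ortho path, 0.96, and the exo ortho path, 0.99, about the same. And on the meta paths, which forming bond is in front? At the transition state of the exo meta path, C6-C4 is further along than C3-O2, and at the transition state of the endo meta path, C6-C4 is further along than C3-O2. Now take the ortho side. At the transition state of the exo ortho path, C3-C4 and C6-O2 are about equally far along. Where along its path does each saddle point stand? The transition state of the exo meta path is early, and the transition state of the endo meta path is early. The transition state of the endo ortho path is central, and the transition state of the exo ortho path is central.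

Turn now to the products, the four six-membered rings you saw closing at the start. In rising order of the reaction energy in electronic energy between the separate, relaxed molecules of the two sides at ωB97M-V/def2-TZVP//B3LYP-D3(BJ)/def2-SVP in the gas phase: the exo meta path, -31.4 kcal/mol; the endo meta path, -28.4 kcal/mol; the endo ortho path, -26.7 kcal/mol, and the exo ortho path, -26.7 kcal/mol, about the same. Does the reaction energy go along with the barrier here?

Among the four paths, in four of the five pairs that differ in both, the lower barrier in electronic energy above the separated molecules at ωB97M-V/def2-TZVP//B3LYP-D3(BJ)/def2-SVP in the gas phase goes with the lower reaction energy between the separate, relaxed molecules of the two sides, in the other one with the higher.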